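In the reaction `c1coc(S[C:2]([O:3][CH2:7][CH:5]=[CH2:1])=[S:9])c1>>c1coc(S[C:2](=[O:3])[S:9][CH2:1][CH:5]=[CH2:7])c1` the reactant is an allyl xanthate whose central carbon C2 has three neighbours: the doubly bonded sulfur S9, the singly bonded oxygen O3, and a second sulfur that links C2 to a furan ring at the ring carbon next to the ring oxygen. O3 carries the allyl chain through its methylene carbon C7. C7 is joined to C5, a carbon with one hydrogen, and C5 is doubly bonded to the terminal methylene carbon C1. The allyl chain bears no group on any of these three carbons. Six atoms take part in the change, and at the transition state they form a ring: S9, C2, O3, C7, C5 and C1. S9 attacks C1, and the new bond S9-C1 forms; O3-C7 breaks. C2-O3 rises to a double bond and S9-C2 drops to a single bond, and on the chain C7-C5 rises to a double bond and C5-C1 drops to a single bond. In the product C2 carries a carbonyl oxygen and two sulfur atoms, S9 holds the allyl chain at C1, and C7 is the terminal methylene carbon.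

Of this reaction's class 33 reactions are computed by us and summarised on a card (the numbers of one class's reactions, counted together); each is, as drawn, a [3,3] rearrangement of an O-allylic thiono compound to the S-allylic thiolo compound, drawn as one step; without exception they start from an O-allyl xanthate whose allyl part bears no group; for each the path counted is the one that passes through a boat-shaped saddle point. All energies here are electronic, at ωB97M-V/def2-TZVP//B3LYP-D3(BJ)/def2-SVP in the gas phase, and a barrier is measured from the minimum at the reactant end of the path. Eight of ten barriers of the card lie between 27.8 kcal/mol and 31.2 kcal/mol; the median is 30.0 kcal/mol. For a member left out, the estimate by the others' median lies 1.2 kcal/mol from its calculated barrier on the mean; it comes within two kcal/mol for 85% of the members. Left out in its turn, this reaction is given 30.0 kcal/mol. The barrier that the calculation finds for this reaction is 29.5 kcal/mol. Among the card's barriers this one lies inside the span that holds eight of ten. At 0.5 kcal/mol too high, the estimate's miss is smaller than the card's mean error of 1.2 kcal/mol. At the saddle point, the card has S9-C1 between 2.58 Å and 2.69 Å in eight of ten reactions and estimates 2.60 Å; calculated: 2.61 Å; the card has O3-C7 between 1.90 Å and 1.93 Å in eight of ten reactions and estimates 1.91 Å; calculated: 1.90 Å.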